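Which bonds have to be made and broken in `O=[C:2]1[O:11][C@@H:7]2[CH:1]=[CH:8][C@@:6]1(F)[C:5](CO)=[CH:3]2>>O=[C:2]=[O:11].OC[c:5]1[c:6](F)[cH:8][cH:1][cH:7][cH:3]1`? The step drawn here, read from left to right, is a retro-Diels-Alder loss of carbon dioxide from the bicyclic adduct of a 2-pyrone and an alkyne. Two bonds are marked as breaking, C6-C2 and C7-O11, and none is marked as forming. What is the reactant? It is a bicyclic lactone with two bridgeheads, C6 and C7, joined by three bridges of two atoms each. One bridge is C2 and O11, where C2 carries the carbonyl oxygen; one is C8 and C1, with the C8-C1 double bond; one is C5 and C3, with the C5-C3 double bond. What sits on these atoms? C6 carries a fluorine, C5 a hydroxymethyl group, and C7, C1, C8 and C3 one hydrogen each. What do the two breaks give? C2 and O11 depart as carbon dioxide, in which O11-C2 rises to a double bond. The six remaining carbons make up a new benzene ring, in which C6-C8, C6-C5, C1-C7 and C7-C3 gain double-bond character. On that ring, C6 now bears the fluorine beside C5 with its hydroxymethyl group. In this class one molecule passes through the saddle point; its barriers here are measured from the reactant at its lowest located minimum, at B3LYP-D3(BJ)/def2-SVP, gas phase, on that level's own geometries and harmonic frequencies. No vibration is ever at rest; what all of them keep at absolute zero is the zero-point energy, and its change enters the barrier. -1.6 kcal/mol: that is the correction of this step, whose barrier is 12.5 kcal/mol in electronic energy and 10.9 kcal/mol with zero-point energy. Over 356 counted steps of the class: a median correction of -1.7 kcal/mol, -1.9 kcal/mol to -1.5 kcal/mol for four in five; this step's correction lies inside that range. An estimate for a further step of the class: its electronic barrier with 1.7 kcal/mol taken off, give or take 0.2 kcal/mol; at least four counted steps in five bear that out. 12.5 kcal/mol less 1.7 kcal/mol leaves 10.8 kcal/mol; computed: 10.9 kcal/mol; the gap, 0.1 kcal/mol, lies inside the margin.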